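Here on the board stands the ethyl member, `CC[C:7]#[N+:6][C-:5](C)[CH:9]=[C:4](C)[CH3:10]>>CC/[CH:7]=[N:6]/[C:5](C)=[CH:9]\[C:4](C)=[CH2:10]`. C7 carries the ethyl group and is triply bonded to N6. N6 is bonded to C5, which bears a methyl group, and C5 is joined through C9 to C4, which bears two methyl carbons, one of them C10. So the reacting atoms lie along a chain with C10 at one end and C7 at the other. H10 sits on C10 in the reactant and on C7 in the product: H10-C10 breaks and H10-C7 forms. Along the chain, C10-C4 rises to a double bond, C4-C9 drops to a single bond, C9-C5 rises to a double bond, and N6-C7 drops from a triple to a double bond.

All twelve members share this chain. What varies is the group on C7, the atom that takes up H10. Two members, ethyl and isopropyl, carry a saturated carbon with hydrogens there. The trifluoromethyl member, `CC(C)=C[C-](C)[N+]#CC(F)(F)F`, has three fluorines on the attached carbon, and the cyano member, `CC(C)=C[C-](C)[N+]#CC#N`, has an attached carbon triply bonded to nitrogen. Seven members carry a six-membered carbon ring: phenyl, 4-fluorophenyl, 4-bromophenyl, 4-cyanophenyl, 3-cyanophenyl, 3,5-difluorophenyl and pentafluorophenyl. The 3-furyl member carries a five-membered ring holding one oxygen.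

Two questions are open for us: how high is the barrier across these twelve, and which other quantity changes along with it?

Before we write any energy down, we fix the convention: unless something else is named, an energy here is an electronic energy at ωB97M-V/def2-TZVP on geometries from B3LYP-D3(BJ)/def2-SVP in the gas phase and a barrier is counted from the reactant at its lowest located minimum. Now the climb itself. The lowest barrier in electronic energy above the reactant at its lowest located minimum at ωB97M-V/def2-TZVP//B3LYP-D3(BJ)/def2-SVP in the gas phase in the series is 12.6 kcal/mol, for the 4-cyanophenyl member. Against that, the highest barriers in electronic energy above the reactant at its lowest located minimum at ωB97M-V/def2-TZVP//B3LYP-D3(BJ)/def2-SVP in the gas phase in the series are about the same: 16.7 kcal/mol for the trifluoromethyl member and 16.7 kcal/mol for the cyano member. Setting neighbours side by side, the barrier in electronic energy above the reactant at its lowest located minimum at ωB97M-V/def2-TZVP//B3LYP-D3(BJ)/def2-SVP in the gas phase for the ethyl member, 14.1 kcal/mol, and that for the 4-bromophenyl member, 14.2 kcal/mol, are about the same. A second pair crosses our groups: the barrier in electronic energy above the reactant at its lowest located minimum at ωB97M-V/def2-TZVP//B3LYP-D3(BJ)/def2-SVP in the gas phase for the isopropyl member, 14.0 kcal/mol, and that for the 3,5-difluorophenyl member, 14.4 kcal/mol, are about the same. Two ring members come next: the barrier in electronic energy above the reactant at its lowest located minimum at ωB97M-V/def2-TZVP//B3LYP-D3(BJ)/def2-SVP in the gas phase for the 3-cyanophenyl member, 14.7 kcal/mol, and that for the 3-furyl member, 15.3 kcal/mol, are about the same. One more ring member remains to place, and the calculation finds a 14.6 kcal/mol barrier in electronic energy above the reactant at its lowest located minimum at ωB97M-V/def2-TZVP//B3LYP-D3(BJ)/def2-SVP in the gas phase for the pentafluorophenyl member.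

What does the saddle point look like? For the passage of the hydrogen we also fix a measure: by bond order is meant the Wiberg bond order in the IAO basis, at B3LYP-D3(BJ)/def2-SVP. The transition state is central in all twelve members. Take the 4-cyanophenyl member: H10-C7 stands at 42% of its change in bond order at the transition state of the 4-cyanophenyl member, and H10-C10 stands at 43% of its change in bond order. Its optimised structure has 1.43 Å for H10-C7 and 1.30 Å for H10-C10. The cyano member gives us a second view: H10-C7 stands at 45% of its change in bond order at the transition state of the cyano member, and H10-C10 stands at 47% of its change in bond order. At the transition state of the cyano member, H10-C10 and H10-C7 are about equally far along. In that structure we find 1.39 Å for H10-C7 and 1.32 Å for H10-C10 at the transition state of the cyano member.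

Now one further quantity, the reaction energy, taken member by member. We begin with a reaction energy of -28.7 kcal/mol in electronic energy between the reactant and the product, each at its lowest located minimum at ωB97M-V/def2-TZVP//B3LYP-D3(BJ)/def2-SVP in the gas phase for the 4-cyanophenyl member. Then there is a reaction energy of -27.2 kcal/mol in electronic energy between the reactant and the product, each at its lowest located minimum at ωB97M-V/def2-TZVP//B3LYP-D3(BJ)/def2-SVP in the gas phase for the ethyl member. Next stands a reaction energy of -25.0 kcal/mol in electronic energy between the reactant and the product, each at its lowest located minimum at ωB97M-V/def2-TZVP//B3LYP-D3(BJ)/def2-SVP in the gas phase for the pentafluorophenyl member. Beside it we place a reaction energy of -24.4 kcal/mol in electronic energy between the reactant and the product, each at its lowest located minimum at ωB97M-V/def2-TZVP//B3LYP-D3(BJ)/def2-SVP in the gas phase for the trifluoromethyl member. We close this list with a reaction energy of -22.4 kcal/mol in electronic energy between the reactant and the product, each at its lowest located minimum at ωB97M-V/def2-TZVP//B3LYP-D3(BJ)/def2-SVP in the gas phase for the cyano member.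

Does the reaction energy go along with the barrier here?

Among the twelve members, in every pair that differs in both, the lower barrier in electronic energy above the reactant at its lowest located minimum at ωB97M-V/def2-TZVP//B3LYP-D3(BJ)/def2-SVP in the gas phase goes with the lower reaction energy between the reactant and the product, each at its lowest located minimum; in three further pairs the barrier differs though the reaction energy does not.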